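Question: for the addition of `[CH:1]#[N+:8][NH-:6]` to `[CH2:9]=[C:4](CO)C(=O)OC` that gives `COC(=O)[C@@]1(CO)C=NNC1`, how high is the barrier, how long are the two new bonds at the transition state, and where on the path does that transition state lie?

The forecaster could see the drawn structures, the bonds that change, the level and the medium. It could see no energy, no length and no bond order. The structures say this much. Partner A is `[CH:1]#[N+:8][NH-:6]`, which bears C1, N6 and N8, and partner B is `[CH2:9]=[C:4](CO)C(=O)OC`, which bears C4 and C9. C1 and N6 are the two ends of the three-atom chain of partner A, with N8 between them. C4 and C9 are the two carbons of the double bond of partner B. C4 carries the ester group and the hydroxymethyl group, and C9 is a plain methylene end. The bond C1-C4 forms and the bond N6-C9 forms, so a five-membered ring closes. In the product C4 is a carbon with four carbon neighbours.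

From these structures the forecaster reasoned toward a barrier. It reasoned that C1 would have to bond to the substituted carbon C4, while N6 would bond to the open methylene C9. The forecaster thought that building the quaternary centre at C4 should cost energy at the transition state. It argued further that the ester group would normally send the dipole carbon to the methylene end, so that this group should work against the bond C1 has to make. The forecaster concluded that the barrier should stand above that of an unencumbered pairing of this kind. The s-trans arrangement was thought to keep the ester carbonyl out of the way, and the forecaster added nothing further to its estimate.

For the geometry the forecaster reasoned from two opposed effects. It thought that the carbon-carbon bond would normally run ahead of the carbon-nitrogen bond in additions of this dipole. It also thought that the substituents on C4 should push C1 outward, while the open C9 should let N6 come close. The forecaster judged that the two effects would roughly cancel, and it expected two forming bonds of like length with the carbon-carbon one slightly longer. The forecaster inferred that bonding would still be weak at such distances, and it expected the pi systems of the reactants to be largely intact, so that the transition state should lie early.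

Now the calculation, beginning with the geometry. At the saddle point the reacting atoms form a ring of five atoms, with the ester carbonyl s-trans to the reacting double bond of partner B, and along the path the bonds change in one stage. The optimised structure has C1-C4 at 2.39 Å at the transition state. On this carbon-carbon distance, the forecast of 2.36 Å for C1-C4 came out 0.03 Å too short, which counts as a hit. The other new bond appears with N6-C9 at 2.28 Å. The forecast of 2.28 Å for N6-C9 came out exactly right, which counts as a hit. For scale, the ring once closed has C1-C4 at 1.53 Å at the product end of the path and N6-C9 at 1.47 Å.

The next question is how high the saddle point lies. A word on conventions: barriers are counted from the complex of the two partners; unless something else is named they are given in electronic energy with zero-point energy, in the gas phase, at B3LYP-D3(BJ)/def2-TZVP//B3LYP-D3(BJ)/def2-SVP. Splitting the energy into contributions of the two partners, the 11.0 kcal/mol of electronic energy to distort partner A, the 4.0 kcal/mol of electronic energy to distort partner B and the electronic interaction energy of -15.2 kcal/mol between them add up to the barrier of -0.2 kcal/mol in electronic energy above the separated molecules at B3LYP-D3(BJ)/def2-SVP in the gas phase. Between the two ends of the path the calculation finds a reaction energy in electronic energy with zero-point energy between the minima at the two ends of the path at B3LYP-D3(BJ)/def2-TZVP//B3LYP-D3(BJ)/def2-SVP in the gas phase that comes to -42.3 kcal/mol. The climb itself comes out as a barrier of 10.2 kcal/mol in electronic energy with zero-point energy above the complex of the two partners at B3LYP-D3(BJ)/def2-TZVP//B3LYP-D3(BJ)/def2-SVP in the gas phase. As to this height, the blind forecast of 14.5 kcal/mol for the barrier in electronic energy with zero-point energy above the complex of the two partners at B3LYP-D3(BJ)/def2-TZVP//B3LYP-D3(BJ)/def2-SVP in the gas phase came out 4.3 kcal/mol too high.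

What remains is the place of the transition state on the path, which is read from bond orders; bond orders are Wiberg bond orders in the IAO basis, at B3LYP-D3(BJ)/def2-SVP. The two new contacts show a C1-C4 bond order of 0.20 at the transition state and an N6-C9 bond order of 0.29. The double bond of partner B keeps a C4-C9 bond order of 1.58, and partner A has a C1-N8 bond order of 2.20 and an N8-N6 bond order of 1.44. Counted as progress, on average the two forming bonds stand at 25% of their change in bond order. Regarding the position, the blind forecast that the transition state would be early holds: this is an early transition state. On the same geometries the more reliable ωB97M-V/def2-TZVP puts this step's reaction energy about 12 kcal/mol lower than B3LYP-D3(BJ)/def2-TZVP does, which would make it about -54 kcal/mol with zero-point energy.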